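I start with what is drawn: `CO[C@H:8]1[CH:1]=[C:2](F)[C:5]1=O>>CO/[CH:8]=[CH:1]/[C:2](F)=[C:5]=O`. The methoxy group sits on C8, a ring carbon that also carries one hydrogen. Fluorine sits on C2. C5 is the carbonyl carbon, and it lies between C2 and C8. C1 carries one hydrogen and is double-bonded to C2. The ring on the left has four carbons.

On the right that ring is gone. I read off the changes. C5-C8 breaks. C5-C2 rises to a double bond. C1-C8 rises to a double bond. C2-C1 drops to a single bond. The methoxy group now stands at one end of an open chain, and the oxygen on C5 stands at the other.

The step drawn here, read from left to right, is an electrocyclic ring opening of a cyclobutenone to a vinylketene.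

The saddle point and the minima on both sides were optimised at B3LYP-D3(BJ)/def2-SVP. Every other level here is a single point on those geometries. So I have three questions. How high is the barrier at the geometry's own level? What does each other level give for this same saddle point? By how much does each differ from the geometry's own number?

Before any energy, I fix the convention: barriers are counted from the reactant at its lowest located minimum; unless something else is named they are given in electronic energy, in the gas phase, at B3LYP-D3(BJ)/def2-SVP. I begin at the geometry's own level. For the step as drawn, the calculation finds a barrier in electronic energy above the reactant at its lowest located minimum at B3LYP-D3(BJ)/def2-SVP in the gas phase that comes to 23.7 kcal/mol.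

Now I swap the basis set. This single point yields a barrier in electronic energy above the reactant at its lowest located minimum at B3LYP-D3(BJ)/def2-TZVP//B3LYP-D3(BJ)/def2-SVP in the gas phase that comes to 22.3 kcal/mol.

Next I change the functional and keep that basis set. Here the step has a barrier in electronic energy above the reactant at its lowest located minimum at PBE0-D3(BJ)/def2-TZVP//B3LYP-D3(BJ)/def2-SVP in the gas phase that comes to 25.6 kcal/mol.

Then comes a third functional, back on the original basis set. I get a barrier in electronic energy above the reactant at its lowest located minimum at ωB97X-D/def2-SVP//B3LYP-D3(BJ)/def2-SVP in the gas phase that comes to 29.6 kcal/mol.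

Now the two ends of the step. I take the levels in the same order. The open chain and the ring are separated by a reaction energy of 3.9 kcal/mol in electronic energy between the separate, relaxed molecules of the two sides at B3LYP-D3(BJ)/def2-SVP in the gas phase. With the swapped basis set, I have a reaction energy of 2.2 kcal/mol in electronic energy between the separate, relaxed molecules of the two sides at B3LYP-D3(BJ)/def2-TZVP//B3LYP-D3(BJ)/def2-SVP in the gas phase. The changed functional brings a reaction energy of 7.9 kcal/mol in electronic energy between the separate, relaxed molecules of the two sides at PBE0-D3(BJ)/def2-TZVP//B3LYP-D3(BJ)/def2-SVP in the gas phase. The third functional brings a reaction energy of 8.4 kcal/mol in electronic energy between the separate, relaxed molecules of the two sides at ωB97X-D/def2-SVP//B3LYP-D3(BJ)/def2-SVP in the gas phase.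

That leaves the last question, and I go back to the barriers. I start with the swapped basis set: set against B3LYP-D3(BJ)/def2-SVP, B3LYP-D3(BJ)/def2-TZVP//B3LYP-D3(BJ)/def2-SVP lowers the barrier, counted from the reactant at its lowest located minimum, by 1.5 kcal/mol, both in electronic energy in the gas phase. I move on to the changed functional: set against B3LYP-D3(BJ)/def2-SVP, PBE0-D3(BJ)/def2-TZVP//B3LYP-D3(BJ)/def2-SVP raises the barrier, counted from the reactant at its lowest located minimum, by 1.9 kcal/mol, both in electronic energy in the gas phase. I finish with the third functional: set against B3LYP-D3(BJ)/def2-SVP, ωB97X-D/def2-SVP//B3LYP-D3(BJ)/def2-SVP raises the barrier, counted from the reactant at its lowest located minimum, by 5.9 kcal/mol, both in electronic energy in the gas phase.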